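`C=C(C)[C:2](N)([C:5]#N)[C-:6]=[NH2+:4]`

Bonds to make and break: C6-C5 and C2-C5, in `C=C(C)[C:2](N)([C:5]#N)[C-:6]=[NH2+:4]>>C=C(C)/[C:2](N)=[C:6](/[C:5]#N)[NH2:4]`. This step is classed by the bonds that change in it: a carbon-carbon bond forms, a carbon-carbon bond breaks, a carbon-carbon single bond becomes a double bond and a carbon-nitrogen double bond becomes a single bond; the other members are steps that start from one molecule, taken from a public data set and computed anew, that share this pattern. In the steps of one class the same bonds change and the same ones share an atom; the members have at most 10 non-hydrogen atoms.

The reactant is a single open-chain molecule. C2 carries four groups: an amino group, an isopropenyl group, the cyano group through its carbon C5, and C6. C6 has only two neighbours as drawn, C2 and N4, and it bears the formal negative charge. N4 is double-bonded to C6, has two hydrogens and bears the formal positive charge, so the reactant is neutral as a whole. The cyano group passes from C2 over to the neighbouring C6: C6-C5 forms and C2-C5 breaks. In the same step C6-N4 drops to a single bond and C6-C2 rises to a double bond. At the saddle point C2, C5 and C6 form a ring of three atoms, and N4 lies outside it. The product, `C=C(C)/[C:2](N)=[C:6](\[NH2:4])[C:5]#N`, has a new carbon-carbon double bond between C2 and C6: C2 bears the amino group and the isopropenyl group, C6 bears the cyano group and the amino group of N4, and the formal charges are gone.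

The geometries come from B3LYP-D3(BJ)/def2-SVP; the barriers, electronic energies in the gas phase, count from the minimum at the reactant end of the path. This step's barrier reads 22.3 kcal/mol at B3LYP-D3(BJ)/def2-SVP and 27.6 kcal/mol at ωB97M-V/def2-TZVP, a move by +5.3 kcal/mol. That move has a median of +3.5 kcal/mol in its class (137 steps computed alike) and runs from +1.8 kcal/mol to +5.4 kcal/mol in eight of ten: this step lies inside that span. For a next step computed alike expect the barrier at ωB97M-V/def2-TZVP within 1.9 kcal/mol of its barrier at B3LYP-D3(BJ)/def2-SVP plus the class's median: in the class itself that held for eight of ten or more of the steps. Left as it stands, this step's 22.3 kcal/mol at B3LYP-D3(BJ)/def2-SVP lies 5.3 kcal/mol from its barrier at ωB97M-V/def2-TZVP; with the median added the sum reads 25.8 kcal/mol and misses by 1.8 kcal/mol: within the allowance. This step is itself among the 137 steps counted.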